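The two starting molecules are `C[C:3](=[O:7])[CH:4]=[C:5]=[O:2]` and `C/[CH:6]=[N:1]/C`. In the first, C3 carries a methyl group and the carbonyl oxygen O7, and it is bonded to C4, whose other neighbour is the ketene carbon C5 with its terminal oxygen O2. In the second, C6 bears a methyl group and a hydrogen, and the nitrogen N1 bears a methyl group of its own.

Which bonds must change to reach `C[C:3]1=[CH:4][C:5](=[O:2])[N:1](C)[C@H:6](C)[O:7]1`? O7-C6 forms and C5-N1 forms, so a six-membered ring closes. Within it, C3-C4 rises to a double bond, while O7-C3, C4-C5 and C6-N1 each drop to a single bond. O2 stays outside the ring as a carbonyl oxygen on C5, next to the nitrogen.

How high does the saddle point of this step lie, and how does the answer depend on the kind of energy that is quoted? A convention is needed before any value is named: energies are given in electronic energy at ωB97M-V/def2-TZVP//B3LYP-D3(BJ)/def2-SVP in the gas phase, unless something else is named, and a barrier is counted from the separated molecules.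

For the bare electronic energy, the calculation finds a barrier of -0.5 kcal/mol in electronic energy above the separated molecules at ωB97M-V/def2-TZVP//B3LYP-D3(BJ)/def2-SVP in the gas phase.

What does the zero-point energy do to this value? With it included, the same saddle point has a barrier of 0.3 kcal/mol in electronic energy with zero-point energy above the separated molecules at ωB97M-V/def2-TZVP//B3LYP-D3(BJ)/def2-SVP in the gas phase. As for the correction itself, going from electronic energy to electronic energy with zero-point energy at B3LYP-D3(BJ)/def2-SVP in the gas phase moves the barrier, counted from the separated molecules, by 0.8 kcal/mol, which counts as about the same.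

Next comes the enthalpy. The enthalpy of activation is the difference in enthalpy between the transition state and its reference, that is, the electronic energy with zero-point energy, thermal energy and the pressure-volume term added on both sides. Computed in this way, the step shows a barrier of 0.2 kcal/mol in enthalpy above the separated molecules at ωB97M-V/def2-TZVP//B3LYP-D3(BJ)/def2-SVP in the gas phase.

What happens on the way to the free energy? Here going from electronic energy to free energy (harmonic, 1 atm) at B3LYP-D3(BJ)/def2-SVP in the gas phase raises the barrier, counted from the separated molecules, by 11.8 kcal/mol. The quantity that results is a barrier of 11.3 kcal/mol in free energy (harmonic, 1 atm) above the separated molecules at ωB97M-V/def2-TZVP//B3LYP-D3(BJ)/def2-SVP in the gas phase.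

Does the treatment of the low vibrational modes matter for two molecules that meet at one saddle point? Treating them after Grimme leaves the step with a barrier of 12.4 kcal/mol in free energy (low modes after Grimme, 1 atm) above the separated molecules at ωB97M-V/def2-TZVP//B3LYP-D3(BJ)/def2-SVP in the gas phase.

The last question is the standard state. In the harmonic treatment the step then has a barrier of 9.4 kcal/mol in free energy (harmonic, 1 M) above the separated molecules at ωB97M-V/def2-TZVP//B3LYP-D3(BJ)/def2-SVP in the gas phase. With the low modes treated after Grimme the optimised structures yield a barrier of 10.5 kcal/mol in free energy (low modes after Grimme, 1 M) above the separated molecules at ωB97M-V/def2-TZVP//B3LYP-D3(BJ)/def2-SVP in the gas phase.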